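A: Begin with what the forecaster could see. It had the two drawn structures, the list of bonds that change, the level and the medium. It had no geometry of the saddle point and no energy of any kind.

B: Then let us read the structures ourselves. What is the reactant?

A: It is `C/[C:1]([C:8](=[O:4])[C:5](N)=O)=[CH:7]\N`. C1 carries a methyl group and is joined to the ketone carbon C8, and it is doubly bonded to C7, which carries an amino group. C8 bears O4 and is joined to C5, the carbon of the primary amide group.

B: And the product?

A: It is `C[C:1](=[C:8]=[O:4])[CH:7](N)[C:5](N)=O`. The amide carbon has changed its place. C8-C5 breaks and C5-C7 forms. C8-C1 rises to a double bond, and C1-C7 drops to a single bond. C8 ends up doubly bonded on both sides, to C1 and to O4, and C7 now has four single bonds.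

B: So C5 travels from one end of the chain C8, C1, C7 to the other. How did the forecaster reason from there to a barrier?

A: The forecaster pictured a bridged arrangement with C5 partly bonded to both C8 and C7. The forecaster argued that a migrating carbon with its own carbonyl group should move more easily than an alkyl carbon. It reasoned that the amino group on C7 pushes electron density through the double bond into the ketone, and that this stabilisation of the reactant would vanish in the product. The forecaster judged the product to be a reactive species of high energy. From that it expected the step to cost energy overall and the barrier to be high.

B: And the look of the transition state?

A: The forecaster reasoned that a step costing energy should have a transition state like the product. The new bond was expected to be fairly short already, and the breaking bond should be noticeably stretched. It guessed the forming bond to be the shorter of the two and the transition state to be late.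

B: Good. Now the calculation, geometry first. Where does C5 stand at the saddle point relative to C7?

A: The optimised saddle point has a C5-C7 distance of 2.14 Å at the transition state. On that distance, the forecast of 1.90 Å for C5-C7 is 0.24 Å shorter than the calculated value.

B: And the bond C5 is leaving?

A: That bond starts from a C8-C5 distance of 1.56 Å at the reactant end of the path, and the saddle point shows a C8-C5 distance of 2.00 Å at the transition state. The forecast of 2.10 Å for C8-C5 is 0.10 Å longer than the calculated value and counts as a hit.

B: Put the two lengths side by side.

A: C5-C7 at the transition state, 2.14 Å, is longer than C8-C5, 2.00 Å. The guess that the forming bond would be the shorter of the two does not hold.

B: Lengths are one measure. What about bond orders, and how are they defined?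

A: A word on definitions: the charges are IAO charges and the bond orders are of Wiberg's kind, in the IAO basis, at B3LYP-D3(BJ)/def2-SVP. At the saddle point the calculation finds a bond order of 0.31 for C5-C7 at the transition state and a bond order of 0.39 for C8-C5.

B: How far along its own change is each bond?

A: For the new bond, C5-C7 has made 33% of its change in bond order. For the old one, C8-C5 has made 57% of its change in bond order. As a mean, the two forming and breaking bonds have made 45% of their change in bond order on average.

B: Which brings us to the position of the transition state.

A: The blind forecast that the transition state would be late does not hold: this is a central transition state.

B: Is there any stop on the way?

A: In the calculation, the path has a single stage.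

B: Then the energies. State the convention once.

A: For the energies, what follows is electronic energy at ωB97M-V/def2-TZVP on geometries from B3LYP-D3(BJ)/def2-SVP in the gas phase wherever nothing else is named, with each barrier counted from the minimum at the reactant end of the path. The two ends of the path are separated by a reaction energy in electronic energy between the minima at the two ends of the path at ωB97M-V/def2-TZVP//B3LYP-D3(BJ)/def2-SVP in the gas phase that comes to 16.8 kcal/mol.

B: And how high is the climb? Check another functional before the main one.

A: One check yields a barrier in electronic energy above the minimum at the reactant end of the path at M06-2X/def2-TZVP//B3LYP-D3(BJ)/def2-SVP in the gas phase that comes to 72.0 kcal/mol. The reference level yields a barrier in electronic energy above the minimum at the reactant end of the path at ωB97M-V/def2-TZVP//B3LYP-D3(BJ)/def2-SVP in the gas phase that comes to 71.1 kcal/mol.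

B: Set that against the estimate.

A: As to the height, the blind forecast of 45.0 kcal/mol for the barrier in electronic energy above the minimum at the reactant end of the path at ωB97M-V/def2-TZVP//B3LYP-D3(BJ)/def2-SVP in the gas phase lies 26.1 kcal/mol under the calculated value.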